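What barrier and what reaction energy does each level of theory give for the step `CN(C)C(=O)C[CH2:8][C:2](=O)[CH:7]=[N+:4]=[N-:5]>>CN(C)C(=O)C[CH2:8][CH:7]=[C:2]=O.[N:4]#[N:5]`, and what is the shift at each level against the level at which the geometries were optimised?

C8-C7 has to form, and C8-C2 and C7-N4 have to break. As drawn, C2 carries the carbonyl oxygen and is bonded to C8 and C7, while C7 carries N4. C8 belongs to the chain that ends in the dimethylamide group. Its bond to C2 is replaced by a bond to C7, C2-C7 rises to a double bond, and N4 departs with N5 as `N#N`. The organic product is `CN(C)C(=O)CCC=C=O`.

As drawn, from left to right, this step is a Wolff rearrangement.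

The saddle point and the minima on both sides were optimised at B3LYP-D3(BJ)/def2-SVP, and every other level is a single point on those geometries. How high is the saddle point, and what energy separates the two sides?

The level is B3LYP-D3(BJ)/def2-SVP in the gas phase and the energies are given in electronic energy, unless something else is named; a barrier is counted from the reactant at its lowest located minimum. For the step as drawn, the calculation finds a barrier in electronic energy above the reactant at its lowest located minimum at B3LYP-D3(BJ)/def2-SVP in the gas phase that comes to 43.0 kcal/mol. With this barrier goes a -20.5 kcal/mol reaction energy in electronic energy between the separate, relaxed molecules of the two sides at B3LYP-D3(BJ)/def2-SVP in the gas phase.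

The other levels can be taken one name after another, each basis set in turn. What does B3LYP-D3(BJ)/def2-TZVP give? On those same geometries the step has a barrier in electronic energy above the reactant at its lowest located minimum at B3LYP-D3(BJ)/def2-TZVP//B3LYP-D3(BJ)/def2-SVP in the gas phase that comes to 37.7 kcal/mol. Beside it stands a -25.6 kcal/mol reaction energy in electronic energy between the separate, relaxed molecules of the two sides at B3LYP-D3(BJ)/def2-TZVP//B3LYP-D3(BJ)/def2-SVP in the gas phase. Set against B3LYP-D3(BJ)/def2-SVP, B3LYP-D3(BJ)/def2-TZVP//B3LYP-D3(BJ)/def2-SVP lowers the barrier, counted from the reactant at its lowest located minimum, by 5.3 kcal/mol, both in electronic energy in the gas phase.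

The next name has two entries, and the smaller basis set comes up for inspection here. What does PBE0-D3(BJ)/def2-SVP give? The computed step has a barrier in electronic energy above the reactant at its lowest located minimum at PBE0-D3(BJ)/def2-SVP//B3LYP-D3(BJ)/def2-SVP in the gas phase that comes to 48.0 kcal/mol. The two sides are separated by a -17.2 kcal/mol reaction energy in electronic energy between the separate, relaxed molecules of the two sides at PBE0-D3(BJ)/def2-SVP//B3LYP-D3(BJ)/def2-SVP in the gas phase. Set against B3LYP-D3(BJ)/def2-SVP, PBE0-D3(BJ)/def2-SVP//B3LYP-D3(BJ)/def2-SVP raises the barrier, counted from the reactant at its lowest located minimum, by 5.0 kcal/mol, both in electronic energy in the gas phase.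

And PBE0-D3(BJ)/def2-TZVP? Here the computed step has a barrier in electronic energy above the reactant at its lowest located minimum at PBE0-D3(BJ)/def2-TZVP//B3LYP-D3(BJ)/def2-SVP in the gas phase that comes to 42.6 kcal/mol. The two sides are separated by a -21.6 kcal/mol reaction energy in electronic energy between the separate, relaxed molecules of the two sides at PBE0-D3(BJ)/def2-TZVP//B3LYP-D3(BJ)/def2-SVP in the gas phase. Set against B3LYP-D3(BJ)/def2-SVP, PBE0-D3(BJ)/def2-TZVP//B3LYP-D3(BJ)/def2-SVP moves the barrier, counted from the reactant at its lowest located minimum, by 0.4 kcal/mol, which counts as about the same, both in electronic energy in the gas phase.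

Two names remain, each with one basis set. What does ωB97X-D/def2-SVP give? On those geometries the step has a barrier in electronic energy above the reactant at its lowest located minimum at ωB97X-D/def2-SVP//B3LYP-D3(BJ)/def2-SVP in the gas phase that comes to 43.5 kcal/mol. Alongside stands a -23.1 kcal/mol reaction energy in electronic energy between the separate, relaxed molecules of the two sides at ωB97X-D/def2-SVP//B3LYP-D3(BJ)/def2-SVP in the gas phase. Set against B3LYP-D3(BJ)/def2-SVP, ωB97X-D/def2-SVP//B3LYP-D3(BJ)/def2-SVP moves the barrier, counted from the reactant at its lowest located minimum, by 0.5 kcal/mol, which counts as about the same, both in electronic energy in the gas phase.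

One name is left. What does M06-2X/def2-TZVP give? For the saddle point the calculation has a barrier in electronic energy above the reactant at its lowest located minimum at M06-2X/def2-TZVP//B3LYP-D3(BJ)/def2-SVP in the gas phase that comes to 36.9 kcal/mol. For the two sides it has a -29.9 kcal/mol reaction energy in electronic energy between the separate, relaxed molecules of the two sides at M06-2X/def2-TZVP//B3LYP-D3(BJ)/def2-SVP in the gas phase. Set against B3LYP-D3(BJ)/def2-SVP, M06-2X/def2-TZVP//B3LYP-D3(BJ)/def2-SVP lowers the barrier, counted from the reactant at its lowest located minimum, by 6.1 kcal/mol, both in electronic energy in the gas phase.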